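`C[C@H:9]1[CH:1]=[C:3](c2ccccn2)[O:8]1>>C/[CH:9]=[CH:1]/[C:3](c1ccccn1)=[O:8]`

`C[Si](C)(C)C[C:3]1=[CH:1][C@H:9](C)[O:8]1>>C[Si](C)(C)C[C:3](/[CH:1]=[CH:9]/C)=[O:8]`

Taken from left to right as drawn, the one reaction is a four-electron ring opening of a 2H-oxete and so is the other.

One group separates the two structures: the 2-pyridyl member carries a 2-pyridyl group where the (trimethylsilyl)methyl member carries a (trimethylsilyl)methyl group. On the left-hand side of each reaction stands a four-membered ring holding one oxygen. Its members are O8, C3, C1 and C9. On the right-hand side of each stands an open-chain ketone with C3 as its carbonyl carbon. The bond changes are the same for both members. The O8-C9 bond breaks, and the right-hand side has no link between those two atoms. O8-C3 rises to a double bond. C1-C9 rises to a double bond. C3-C1 drops to a single bond. The changed group stands directly on C3 on both sides, so it sits on an atom whose bonds change, with O8 and C1 each one bond away from its point of attachment. In the 2-pyridyl member, C3 is bonded to the pyridine carbon beside the ring nitrogen. In the (trimethylsilyl)methyl member, C3 is bonded to a methylene carbon, and that methylene carries the silicon. The ring nitrogen in one member and the silicon in the other each stand two bonds from C3.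

For both members the reaction energy is taken between the reactant and the product, each at its lowest located minimum, right-hand side less left-hand side; the level B3LYP-D3(BJ)/def2-SVP and electronic energy are common to the four reaction energies; reaction energies are ranked with their signs, the more negative being the lower, and not ranked at 1.0 kcal/mol or less apart; in the solvent model no structure is relaxed again: reactants and products stand as optimised in the gas phase.

Taken in the gas phase, the reaction energy is -28.8 kcal/mol in the 2-pyridyl member's case and -28.2 kcal/mol in the (trimethylsilyl)methyl member's; neither is named as the lower, since 0.6 kcal/mol is too close to call.

In a conductor-like polarizable continuum model of acetonitrile the reaction energy of the 2-pyridyl member is -29.2 kcal/mol and that of the (trimethylsilyl)methyl member -30.3 kcal/mol; the two differ by 1.1 kcal/mol, with the (trimethylsilyl)methyl member the lower.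

Subtracting the 2-pyridyl member's reaction energy from the (trimethylsilyl)methyl member's gives the energy of a formal exchange: the (trimethylsilyl)methyl member's reaction forwards, the 2-pyridyl member's backwards.

Between the gas phase and the conductor-like model of acetonitrile the shifts in reaction energy are -0.4 kcal/mol for the 2-pyridyl member, -2.1 kcal/mol for the (trimethylsilyl)methyl member; the difference was +0.6 kcal/mol and becomes -1.1 kcal/mol: a change of 1.7 kcal/mol.

In this class, where 368 pairs of 264 reactions are counted, the median shift of a reaction energy is 1.0 kcal/mol in size, the median change of a difference 0.6 kcal/mol; eight in ten differences change by 1.1 kcal/mol or less; a lower member is named in the gas phase in 303 pairs; in the conductor-like model of acetonitrile that member stays lower in 289, gives way in none, and the call is too close in 14; this pair was itself counted.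

If the pair is a new one of this class, take the difference as it stands in the gas phase and use that value in the conductor-like model of acetonitrile: eight pairs out of ten stay within 1.1 kcal/mol; the ranking is kept in 289 of 303 ranked pairs; the 0.6 kcal/mol of a difference compares with 1.0 kcal/mol for a reaction energy on its own: larger, though not double; the counts compare one setting with the other and give no verdict on the continuum model.

Carried over unchanged, this pair's difference would be off by 1.7 kcal/mol, outside the 1.1 kcal/mol allowed; in the gas phase no lower member can be named, while in the conductor-like model of acetonitrile the (trimethylsilyl)methyl member lies lower.

How often such an estimate holds was counted on some computed cases of the class; for further cases it may hold less often.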